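`Fc1cccc([N+:7](=[CH2:6])[CH-:1]/[CH:8]=[CH:5]\[CH3:10])c1`

The bonds to be made and broken, H10-C6 and H10-C10, are read from the drawn reaction `Fc1cccc([N+:7](=[CH2:6])[CH-:1]/[CH:8]=[CH:5]\[CH3:10])c1>>Fc1cccc([N:7]([CH3:6])/[CH:1]=[CH:8]\[CH:5]=[CH2:10])c1`. The step drawn here, read from left to right, is a [1,6] shift of hydrogen from a methyl group, cis to the dipole on the far carbon of the vinyl group, to the methylene end of a vinyl azomethine ylide, giving an N-methyl-1-aminodiene. The reactant is an azomethine ylide whose nitrogen, N7, bears a formal positive charge and a benzene ring with a fluorine meta to the nitrogen. N7-C6 is drawn as a double bond, and C6 is a methylene carbon with two hydrogens. C1 bears a formal negative charge and one hydrogen. C5-C8 is drawn as a double bond, and C5 carries the methyl carbon C10, whose three hydrogens include H10. C6 and C10 are the ends of the six-atom chain C6, N7, C1, C8, C5, C10. The product is a neutral tertiary amine carrying a diene on nitrogen, and neither N7 nor C1 bears a formal charge in it. H10-C10 breaks and H10-C6 forms in the same step: C6 becomes a methyl carbon with three hydrogens, and C10 becomes a terminal methylene carbon with two. N7-C6 drops to a single bond, C8-C1 rises to a double bond, C5-C8 drops to a single bond, and C10-C5 rises to a double bond. The drawing places N7 and C5 cis across C8-C1 in the product. For both reaction energies the reactant side's energy is taken off the product side's: a difference between the reactant and the product, each at its lowest located minimum; energies, geometries and harmonic frequencies alike come from B3LYP-D3(BJ)/def2-SVP, gas phase; throughout this class one molecule becomes another. The electronic reaction energy of this step, -26.4 kcal/mol, becomes -25.0 kcal/mol with zero-point energy: the correction amounts to +1.4 kcal/mol. Zero-point energy is what vibrations hold even at absolute zero, and the correction is its change from the reactant side to the product side; as many molecules leave as entered, and what changes is how stiff the vibrations are. Taking every class together, over 17,607 computed steps in which one molecule becomes another, none larger than 26 non-hydrogen atoms, the middle one of the corrections is 0.0 kcal/mol; four in five stay between -0.9 kcal/mol and +1.9 kcal/mol; so the rule by the count of molecules reads, for a step of no known class: its electronic reaction energy unchanged, with 1.9 kcal/mol as the margin. The 127 steps counted for this class have their median correction at +1.0 kcal/mol, and four in five of the corrections lie between +0.6 kcal/mol and +1.6 kcal/mol; this step's own correction lies inside that range. To estimate the reaction energy with zero-point energy of a further step of this class, add 1.0 kcal/mol to its electronic reaction energy and allow a margin of 0.6 kcal/mol, that range's farthest reach from its median, which covers at least four in five of the counted steps; a margin here is on the correction alone, not on the reaction energy's own accuracy; the class's margin, 0.6 kcal/mol, is more than half of its median correction's 1.0 kcal/mol: the class's rule tells the sign of the correction rather than its size. Worked on this step, the rule by the count of molecules keeps -26.4 kcal/mol; the calculation has -25.0 kcal/mol; the two lie 1.4 kcal/mol apart, inside the count's margin of 1.9 kcal/mol. Worked with the class's median, -26.4 kcal/mol plus 1.0 kcal/mol comes to -25.4 kcal/mol, which lies 0.4 kcal/mol from the computed -25.0 kcal/mol, inside the class's margin of 0.6 kcal/mol; on this step the class's rule is the closer of the two.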